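`O=[C:9]=[CH:6]Br.C[C:4](F)=[C:8]=O`

Two bonds have to be made, C6-C8 and C9-C4, and none breaks as drawn in `O=[C:9]=[CH:6]Br.C[C:4](F)=[C:8]=O>>C[C@@:4]1(F)[C:9](=O)[C@@H:6](Br)[C:8]1=O`. Two others, C6-C9 and C4-C8, each drop to a single bond.

What are the partners? The partner `O=[C:9]=[CH:6]Br` is a ketene with a hydrogen and a bromine on C6; C9 is its carbonyl carbon, double-bonded to C6 and to an oxygen. The partner `C[C:4](F)=[C:8]=O` is a second ketene, with a methyl group and a fluorine on C4; C8 is its carbonyl carbon, double-bonded to C4 and to an oxygen.

Which atoms pair up? C6, the substituted end of the bromine-bearing ketene, bonds to C8, the carbonyl carbon of the other ketene. C9, the carbonyl carbon of the bromine-bearing ketene, bonds to C4, the substituted end of the other ketene. Each new bond joins a substituted end to a carbonyl carbon, and the two partners are linked head to tail.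

What is made? The product `C[C@:4]1(F)[C:8](=O)[C@H:6](Br)[C:9]1=O` is a four-membered ring with two ketone groups. Going round it, the atoms run C4, C9, C6, C8 and back to C4. The ketone carbons C8 and C9 stand opposite each other, and so do C4 and C6. C4 keeps its methyl group and fluorine, C6 keeps its hydrogen and bromine, and each oxygen stays double-bonded to its carbon.

How high does the calculation put this step?

No structure was relaxed in a solvent: each number there rests on single points at the gas-phase geometries and is set against the gas phase; energies are electronic, at B3LYP-D3(BJ)/def2-SVP, the barrier counted from the complex of the two partners; 0.5 kcal/mol or less counts as about the same.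

The calculation finds a barrier of 8.2 kcal/mol in the gas phase for this step.

For acetonitrile, the conductor-like model lowers the barrier by 3.9 kcal/mol; SMD lowers it by 3.4 kcal/mol.

For toluene, the conductor-like model lowers the barrier by 2.0 kcal/mol; SMD lowers it by 1.5 kcal/mol.

In the conductor-like model the barrier comes out 1.9 kcal/mol lower in acetonitrile than in toluene.

Charges are IAO charges.

The labelled atoms are C4, C6, C8 and C9, the four carbons of the ring as drawn in the product, where C6-C8 and C9-C4 form and C6-C9 and C4-C8 each drop to a single bond.

Signs aside, the labelled atoms bear 0.15 e less charge at the transition state than at the reactant end of the path.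

Of every 100 steps computed alike whose labelled atoms bear over 0.10 e less charge, signs aside, at the transition state, acetonitrile in the conductor-like model lowers the barrier in 31, leaves it about the same in 35 and raises it in 34: this step is one of the 31 with the lower barrier; in SMD acetonitrile lowers this step's barrier.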